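`N[C:5](N[O:6][C:7](=O)O)=[O:3]`

Look with me at a ring of four reacting atoms: C5, O3, C7 and O6. In the reactant `N[C:5](N[O:6][C:7](=O)O)=[O:3]` you can trace it almost all the way round. C5 carries O3 as a carbonyl oxygen. C5 is also tied, through a nitrogen, to O6, and O6 holds the carboxyl carbon C7. What is missing from the square? A link between C7 and O3, and a link between C5 and O6.

Now read the product, `N[C@@:5]1([O:3][C:7](=O)O)N[O:6]1`. The carboxyl group has moved across. C7-O3 forms, C7-O6 breaks, and C5-O6 forms. C5-O3 drops to a single bond. The oxygen O6, the nitrogen and C5 now make a ring of three atoms as drawn, and C5 bears four single bonds: to the amino group, to O3, to the ring nitrogen and to O6.

So you have questions to carry along the path. Do these bonds change in one sweep, or one after another? Where does the transition state lie? How high is the climb?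

Two conventions before any number. For the bonds, the charges are IAO charges and the bond orders are of Wiberg's kind, in the IAO basis. For the heights, energies are given in electronic energy at B3LYP-D3(BJ)/def2-SVP in the gas phase, unless something else is named, and a barrier is counted from the minimum at the reactant end of the path.

Start near the reactant end and keep your eye on C7, the carbon that sits between its two oxygens. In the calculation, 24% into the stretch of the path in which the bonds change, the electronic energy at B3LYP-D3(BJ)/def2-SVP in the gas phase stands at 38.5 kcal/mol above the minimum at the reactant end of the path; C5-O6 is 2.11 Å long (bond order 0.04), C7-O3 is 1.83 Å long (0.29), C7-O6 is 1.53 Å long (0.79).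

What do you watch next? Watch O6, which gives up the carboxyl carbon and has to find C5, and ask which event shows itself in the bond orders. As for the sequence, along the path C7-O6 changes before C5-O6. The partner bond to the migrating carbon has its own statement: along the path C7-O3 changes before C5-O6. You can pin this down bond by bond. For the bond to the arriving oxygen, C7-O3 reaches half of its change at 41% of the stretch of the path in which the bonds change, and for the bond that closes the small ring, C5-O6 reaches half of its change at 69% of that stretch.

Where is the top? On this path the transition state comes at 58% of that stretch, and judged by how far the bond changes have come, the transition state is central. Is there a resting place on the way? The path runs in one stage.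

How high is it, then? The optimised saddle point stands for a barrier in electronic energy above the minimum at the reactant end of the path at B3LYP-D3(BJ)/def2-SVP in the gas phase that comes to 58.5 kcal/mol. A second treatment on the same geometries yields a barrier in electronic energy above the minimum at the reactant end of the path at ωB97M-V/def2-TZVP//B3LYP-D3(BJ)/def2-SVP in the gas phase that comes to 57.3 kcal/mol.

Now go to the product end and look at the square once again, at C7 with its new oxygen and at O6 beside C5. There, 99% into the stretch of the path in which the bonds change, the electronic energy at B3LYP-D3(BJ)/def2-SVP in the gas phase stands at 39.1 kcal/mol above the minimum at the reactant end of the path; C5-O6 is 1.42 Å long (bond order 0.86), C7-O3 is 1.37 Å long (0.94), C7-O6 is 2.38 Å long (0.03).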